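The bonds to make and break can be read straight from `CCC[C:1](=[O:5])[N:9](C)[Si:3](C)(C)C>>CCC/[C:1]([O:5][Si:3](C)(C)C)=[N:9]\C`: Si3-O5 forms and Si3-N9 breaks. Is that all? No, look at the carbon between the two heteroatoms: N9-C1 rises to a double bond and C1-O5 drops to a single bond. So you have four bonds to keep in view, and one of them is new. Check the atoms with me. C1 carries the propyl chain, O5 and N9; N9 carries a methyl group; Si3 carries three methyl groups on both sides of the arrow and changes its partner. The step drawn here, read from left to right, is a 1,3-shift of a silyl group from nitrogen to oxygen.

Where was the saddle point found? Its structure and the minima on both sides were optimised at B3LYP-D3(BJ)/def2-SVP, and every other level you meet today is a single point on those structures. You now have three questions open. How high is the barrier between the two sides? What is the reaction energy? And how far do these numbers differ from level to level? Fix the convention now: barriers are counted from the reactant at its lowest located minimum; unless something else is named they are given in electronic energy, in the gas phase, at B3LYP-D3(BJ)/def2-SVP.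

How high, then? The saddle point carries a 17.8 kcal/mol barrier in electronic energy above the reactant at its lowest located minimum at B3LYP-D3(BJ)/def2-SVP in the gas phase. And the two sides? Between them you find a reaction energy of 4.2 kcal/mol in electronic energy between the separate, relaxed molecules of the two sides at B3LYP-D3(BJ)/def2-SVP in the gas phase.

Now take the other basis sets one after another. What do you get for the barrier? You get a 16.9 kcal/mol barrier in electronic energy above the reactant at its lowest located minimum at B3LYP-D3(BJ)/def2-TZVP//B3LYP-D3(BJ)/def2-SVP in the gas phase. What about the two sides? There the calculation has a reaction energy of 2.1 kcal/mol in electronic energy between the separate, relaxed molecules of the two sides at B3LYP-D3(BJ)/def2-TZVP//B3LYP-D3(BJ)/def2-SVP in the gas phase. Set that barrier against the starting level. In electronic energy in the gas phase, the change from B3LYP-D3(BJ)/def2-SVP to B3LYP-D3(BJ)/def2-TZVP//B3LYP-D3(BJ)/def2-SVP moves the barrier, counted from the reactant at its lowest located minimum, by 0.9 kcal/mol, which counts as about the same.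

One more remains for today. How high is the barrier here? You read a 16.6 kcal/mol barrier in electronic energy above the reactant at its lowest located minimum at B3LYP-D3(BJ)/6-31G(d)//B3LYP-D3(BJ)/def2-SVP in the gas phase. For the two sides you read a reaction energy of 2.7 kcal/mol in electronic energy between the separate, relaxed molecules of the two sides at B3LYP-D3(BJ)/6-31G(d)//B3LYP-D3(BJ)/def2-SVP in the gas phase. And the shift against the starting level? In electronic energy in the gas phase, the change from B3LYP-D3(BJ)/def2-SVP to B3LYP-D3(BJ)/6-31G(d)//B3LYP-D3(BJ)/def2-SVP lowers the barrier, counted from the reactant at its lowest located minimum, by 1.2 kcal/mol.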